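`C[Si](C)(C)C[C:2]1=[CH:3][CH:8]=[CH:9][CH2:1][S:6]1>>C[Si](C)(C)C[C:2](/[CH:3]=[CH:8]\[CH:9]=[CH2:1])=[S:6]`

`COC(=O)[C:2]1=[CH:3][CH:8]=[CH:9][CH2:1][S:6]1>>COC(=O)[C:2](/[CH:3]=[CH:8]\[CH:9]=[CH2:1])=[S:6]`

Each of the two reactions drawn here, read from left to right, is a six-electron ring opening of a 2H-thiopyran, in which the bond from sulfur to the saturated ring carbon breaks, to an open-chain thiocarbonyl compound with a cis middle double bond.

Same in both: the ring, six atoms, one sulfur and five carbons. Going round from sulfur, the ring atoms run S6, C2, C3, C8, C9, C1, and back to S6. C3-C2 and C9-C8 are the ring's double bonds, C8-C3 and C1-C9 its single bonds, and C1 is the methylene between C9 and S6.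

The drawn bond changes are the same in both as well. S6-C1 breaks, and no new bond forms, so the ring opens. S6-C2 rises to a double bond, C1-C9 rises to a double bond, and C8-C3 rises to a double bond. C9-C8 drops to a single bond, and C3-C2 drops to a single bond.

The one thing changed is the group on C2. Note to self: C2 is bonded to S6, one end of the breaking bond, so the group stands next to that bond. The (trimethylsilyl)methyl member has a methylene on C2, and that methylene carries a silicon with three methyl groups. The methoxycarbonyl member has an ester group on C2, attached through its carbonyl carbon.

Each product is an open chain of five carbons, C2, C3, C8, C9, C1, with a methylene end at C1, S6 doubly bonded to C2, and the group still on C2.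

The numbers compared are barriers at B3LYP-D3(BJ)/def2-SVP in the gas phase; the two barriers have one kind of zero: the reactant at its lowest located minimum; no structure is optimised anew for the other kind of energy: geometries and harmonic frequencies are those of B3LYP-D3(BJ)/def2-SVP; at 1.0 kcal/mol or less a gap counts as too close to call; to get the zero-point-corrected energy, the harmonic vibrations' zero-point energy is added to the electronic energy.

In electronic energy one finds a barrier of 24.5 kcal/mol for the (trimethylsilyl)methyl member and of 28.5 kcal/mol for the methoxycarbonyl member; between the two lies a gap of 4.0 kcal/mol, the (trimethylsilyl)methyl member being the lower.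

In the zero-point-corrected energy, the (trimethylsilyl)methyl member has a barrier of 23.3 kcal/mol and the methoxycarbonyl member one of 27.1 kcal/mol; the (trimethylsilyl)methyl member's is the lower by 3.8 kcal/mol.

The barriers move by -1.2 kcal/mol for the (trimethylsilyl)methyl member and by -1.4 kcal/mol for the methoxycarbonyl member between electronic energy and the zero-point-corrected energy; the methoxycarbonyl member's barrier less the (trimethylsilyl)methyl member's makes a gap of +4.0 kcal/mol before the change and of +3.8 kcal/mol after, a move of 0.2 kcal/mol.

Over 263 counted pairs, made of 242 reactions of this class, a barrier's move has a median size of 1.3 kcal/mol, a gap's move one of 0.1 kcal/mol, and eight of ten gaps move by no more than 0.2 kcal/mol; where the gap is called in electronic energy, in 160 pairs, the order holds in the zero-point-corrected energy in 158, turns in none and is too close to call in 2; this pair is among those counted.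

With a further pair of the class in view, the gap in electronic energy stands for the gap in the zero-point-corrected energy, give or take 0.2 kcal/mol in eight cases of ten; a barrier by itself moves by 1.3 kcal/mol in the median, at least twice as far as a gap (0.1 kcal/mol); these numbers leave aside how near the harmonic treatment comes to the truth.

This pair's own move of the gap, 0.2 kcal/mol, lies within the 0.2 kcal/mol of eight in ten; the (trimethylsilyl)methyl member has the lower barrier in electronic energy and in the zero-point-corrected energy alike: the order holds.

How often such an estimate holds was counted on some computed cases of the class; for further cases it may hold less often.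

The electronic barriers are better taken from ωB97M-V/def2-TZVP, which on the same geometries gives 31.9 kcal/mol for the (trimethylsilyl)methyl member and 35.8 kcal/mol for the methoxycarbonyl member.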